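`COC(=O)[N-:9]/[N+:3](C)=[N:6]/C.c1coc([C:8]#[CH:2])c1>>COC(=O)[N:9]1[N:3](C)[N:6](C)[CH:2]=[C:8]1c1ccco1`

`COC(=O)[N-:9]/[N+:3](C)=[N:6]/C.COC[C:8]#[CH:2]>>COC[C:8]1=[CH:2][N:6](C)[N:3](C)[N:9]1C(=O)OC`

As drawn, from left to right, either reaction is a 1,3-dipolar cycloaddition of an azimine to an alkyne.

What stays the same in both reactions is the azimine and the way it joins the alkyne. The azimine is an open chain of three nitrogen atoms: N9 carries a methoxycarbonyl group and a formal negative charge, the central N3 carries a methyl group and a formal positive charge, and N6 carries a methyl group and is double-bonded to N3. Each alkyne is terminal, with a hydrogen on C2 and a substituent on C8. In both the 2-furyl member and the methoxymethyl member, two bonds form: N6-C2 and N9-C8. No bond breaks outright as drawn. N6-N3 drops to a single bond, and C2-C8 drops to a double bond. The formal charges on N9 and N3 disappear. The one group that is changed sits on C8, an atom that gains a bond. In the 2-furyl member it is a furan ring, joined to C8 through the ring carbon next to the ring oxygen. In the methoxymethyl member it is a methylene unit joined to C8 and carrying a methoxy group. Each product is a neutral five-membered ring of N9, N3, N6, C2 and C8, with the methoxycarbonyl group on N9, methyl groups on N3 and N6, a hydrogen on C2 and the varied group on C8.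

Every barrier below is computed at B3LYP-D3(BJ)/def2-SVP in the gas phase; a gap is called only where it is larger than 1.0 kcal/mol; the geometries come from B3LYP-D3(BJ)/def2-SVP for both kinds of energy, the harmonic frequencies from the same level; both members' barriers are counted from the separated molecules; a free energy here means 298.15 K and an ideal gas at 1 atm for every molecule; the free energy, unlike the electronic energy, counts that two separate molecules give up free motion to reach one saddle point. The 2-furyl member's barrier stands at 5.1 kcal/mol and the methoxymethyl member's at 3.3 kcal/mol in electronic energy; the gap is 1.8 kcal/mol, and the lower barrier is the methoxymethyl member's. The barriers in free energy are 19.2 kcal/mol for the 2-furyl member and 17.6 kcal/mol for the methoxymethyl member; the methoxymethyl member's is the lower by 1.6 kcal/mol. The barriers move by +14.1 kcal/mol for the 2-furyl member and by +14.3 kcal/mol for the methoxymethyl member between electronic energy and free energy; taken as the methoxymethyl member's barrier less the 2-furyl member's, the gap is -1.8 kcal/mol in electronic energy and -1.6 kcal/mol in free energy, a move of 0.2 kcal/mol. With 532 pairs of 359 reactions of this class counted, a barrier's move has a median size of 13.1 kcal/mol, a gap's move one of 0.5 kcal/mol, and eight of ten gaps move by no more than 1.0 kcal/mol; where the gap is called in electronic energy, in 355 pairs, the order holds in free energy in 315, turns in 1 and is too close to call in 39; this pair is among those counted. Should a further pair of this class come up, the gap in electronic energy stands for the gap in free energy, give or take 1.0 kcal/mol in eight cases of ten; the barriers themselves move at least twice as far: 13.1 kcal/mol in the median against 0.5 kcal/mol; these numbers are on the change of the kind of energy alone, not on how true the harmonic treatment is. The gap of this pair moves by 0.2 kcal/mol, which lies within the 1.0 kcal/mol that covers eight cases of ten; and the order stands: the lower barrier is the methoxymethyl member's in electronic energy and in free energy.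

How often such an estimate holds was counted on some computed cases of the class; for further cases it may hold less often.

Outside that comparison, on the same geometries, the more reliable ωB97M-V/def2-TZVP gives electronic barriers of 13.0 kcal/mol for the 2-furyl member and 9.3 kcal/mol for the methoxymethyl member.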